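The bonds at issue in `CC(=O)[N-:2][N+:6](C)=[CH2:8].CC(=O)O[CH:7]=[CH2:4]>>CC(=O)O[C@@H:7]1[CH2:8][N:6](C)[N:2](C(C)=O)[CH2:4]1` are four: C8-C7 and N2-C4 have to be made, and C8-N6 and C7-C4 each drops to a single bond. Each of the two drawn double bonds remains in the product as a single bond, and every atom of both molecules is kept. As drawn, from left to right, this step is a 1,3-dipolar cycloaddition of an azomethine imine to an alkene.

The azomethine imine is `CC(=O)[N-:2][N+:6](C)=[CH2:8]`. Its three-atom unit runs from N2 through N6 to C8. N2 carries the formal negative charge and an acetyl group, attached through the carbonyl carbon. N6 carries the formal positive charge and a methyl group, and it is double-bonded to C8, a methylene end with two hydrogens. The alkene is `CC(=O)O[CH:7]=[CH2:4]`. Its two carbons differ as drawn: C7 bears one hydrogen and an acetoxy group, attached through the ester oxygen, and C4 is a methylene end with two hydrogens.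

Each new bond joins one end of the three-atom unit to one carbon of the alkene. C8, the methylene end of that unit, goes to C7, the carbon with the acetoxy group. N2, the acylated nitrogen, goes to C4, the methylene end of the alkene. Three groups thus stand on or beside the reacting atoms: the acetyl group on N2, the methyl group on N6 and the acetoxy group on C7, whereas C8 and C4 carry hydrogens alone.

The product is `CC(=O)O[C@@H:7]1[CH2:8][N:6](C)[N:2](C(C)=O)[CH2:4]1`. Its ring has five members, three carbons and two nitrogens, with the two nitrogens bonded to each other. Going round from C7 one meets C8, N6, N2 and C4, and C4 is bonded back to C7. The acetyl group stays on N2, the methyl group on N6 and the acetoxy group on C7, which in the product is a stereocentre, drawn with one configuration. The formal charges of N2 and N6 are absent from the product as drawn. In the calculation the transition state has the exo shape, and the path was traced from that saddle point down to both ends.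

At B3LYP-D3(BJ)/def2-SVP in the gas phase: electronic energies, counted from the complex of the two partners; a bond's progress is the share made of its change in Wiberg bond order between the path's two ends. The barrier comes to 9.6 kcal/mol, the reaction energy to -39.7 kcal/mol. At the saddle point C8-C7 measures 2.23 Å (bond order 0.34) and N2-C4 measures 2.22 Å (bond order 0.31). The 120 steps of its class, computed alike, have a median of 31% for how far the two forming bonds have come at the saddle point, and eight of ten lie between 27% and 34%; here it is 33% on the mean: this step lies at the upper edge of that span, within a point of its end. Cut in two at their median reaction energy, -37.5 kcal/mol, these steps stand so: the more downhill half has its saddle points at a median of 31%, the other half at 32%: within a point of each other: in this class the two halves do not part; this step is of the more downhill half. Beside two other classes computed alike, from the most downhill on, each with its median reaction energy and the median of how far the bonds have come at its saddle points: this step's class, 120 steps: -37.5 kcal/mol, 31%; a transfer of two hydrogens from formic acid to an imine, drawn as one step, 37 steps: -17.3 kcal/mol, 50%; a cheletropic loss of carbon monoxide from a cyclic ketone to a diene, 333 steps: +28.4 kcal/mol, 58%. Within 4 points of the median of this step's class: there lie eight of ten or more of its steps, and so much a next step of the class has to allow for.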